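Here is the step as drawn: `Cc1c(N2CC[C@](C)([OH:8])[C@@H]2C)ccc(C#N)c1Cl.CN(C)c1cc[n+:7]([C:6](C)=O)cc1.CC(C)C(=O)[O-:3]>>Cc1c(N2CC[C@](C)([O:8][C:6](C)=O)[C@@H]2C)ccc(C#N)c1Cl.CC(C)C(=O)[OH:3].CN(C)c1cc[n:7]cc1`.

Start with the substrate. It has a five-membered ring with one nitrogen in it. O8 is the hydroxyl oxygen, and H8 is the only hydrogen on it. The carbon bearing O8 is a ring carbon that also carries a methyl group and has no hydrogen of its own. The next ring carbon carries a methyl group too and is joined to the ring nitrogen, which bears an aryl ring with methyl, chloro and cyano groups. Now the acetyl dimethylaminopyridinium. C6 is its carbonyl carbon: it carries a methyl group and a carbonyl oxygen, and it is bonded to N7, the positively charged ring nitrogen. The dimethylamino group sits on the ring carbon opposite N7. O3 is an oxygen of the isobutyrate, the partner with the negative charge.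

The drawing shows an acyl transfer from an acyl pyridinium ion to an alcohol, with a carboxylate taking the proton.

O8-C6 forms and H8-O3 forms; C6-N7 breaks and O8-H8 breaks. In the product, O8 carries the acetyl group, O3 carries the former H8, and N7 belongs to a neutral pyridine ring.

For scale, the computation gives C6-N7 of length 1.45 Å in the path's first minimum and O8-H8 measuring 1.00 Å at the path's reactant end. The new bonds have O8-C6 of length 1.34 Å in the path's last minimum and H8-O3 measuring 1.01 Å at the product end of the path. To judge the saddle point I want lengths and bond orders side by side; bond orders are Wiberg values, computed with GFN2-xTB.

So what does the saddle point look like? How close has O8 come to C6, how much of the link between C6 and N7 remains, and where does H8 stand between O8 and O3? The computed structure shows lengths of 1.93 Å for O8-C6 and 1.14 Å for H8-O3 and 1.52 Å for C6-N7 and 1.29 Å for O8-H8 in the transition structure. Around C6, the calculation gives O8-C6 with a bond order of 0.34 beside C6-N7 with a bond order of 0.84. Around H8, the same structure has O8-H8 with a bond order of 0.31 beside H8-O3 with a bond order of 0.51.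

That leaves what any chemist asks next: how high is the step, and where does it finish? The neural network potential OrbMol v2 yielded both energies and geometries. The potential stands in for ωB97M-V with def2-TZVPD. The electronic energies were corrected by a small network trained on similar steps at the potential's target DFT level. For the energies, counting starts at the minimum at the start of the path, in gas-phase electronic energy; in that minimum the molecules form one complex. For this step the calculation yields a barrier that comes to 13.0 kcal/mol. The step closes with an energy of reaction of -21.0 kcal/mol between the minima at either end, with the products together as one complex. Just one starting conformer and arrangement of the partners was followed. Zero-point energy is left out of the electronic energies, and a hydrogen moves in this step. Not drawn is a hydrogen bond at the end, from the former H8 to N7. The path ends with the pyridine off the carbon, and a shallow adduct in between cannot be ruled out at the reference level.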